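Which bonds change in `[F:2][C:1][F:7].CC(C)C(C)(C)[C:4]#[CH:3]>>CC(C)C(C)(C)[C:4]1=[CH:3][C@@:1]1([F:2])[F:7]`, and what barrier does this step have?

As drawn, from left to right, this step is an addition of a singlet carbene to an alkyne (a cyclopropene forms).

Two bonds have to be made, C1-C3 and C1-C4, and the drawing breaks none. Both new bonds end at the same carbon, C1, the one carbon of the carbene `[F:2][C:1][F:7]`, where it bears F2 and F7 and nothing else. The other molecule is the alkyne `[CH:3]#[C:4]C(C)(C)C(C)C`, and C3-C4 is its triple bond. C3 is the terminal carbon of that alkyne and bears one hydrogen. C4 bears a quaternary carbon, which carries two methyl groups and an isopropyl group.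

The product `CC(C)C(C)(C)[C:4]1=[CH:3][C:1]1([F:2])[F:7]` has a new three-membered ring of C1, C3 and C4, with C3-C4 as a double bond inside it. C1 now bears two ring bonds beside its two fluorines. C3 bears C1, C4 and its hydrogen, and C4 bears C1, C3 and the branched alkyl group.

B3LYP-D3(BJ)/def2-SVP, gas phase, for energies, geometries and harmonic frequencies alike; in this class two molecules meet at the saddle point, and both barriers count from the separated molecules.

The energy that vibrations keep at absolute zero, the zero-point energy, differs between starting point and saddle point: that difference is added to the electronic barrier.

This step's barrier is 5.5 kcal/mol in electronic energy and 6.1 kcal/mol with zero-point energy: a correction of +0.6 kcal/mol.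

Counted over 94 of the class's steps, the correction has a median of +0.8 kcal/mol; the middle four fifths reach from +0.6 kcal/mol to +0.9 kcal/mol; the step told here lies at the lower end of that range.

Adding 0.8 kcal/mol to the electronic barrier of each of these steps gave the one with zero-point energy to within 0.2 kcal/mol in at least four cases in five: the margin to keep.

Checked on this step itself: 6.3 kcal/mol from the rule, 6.1 kcal/mol from the calculation, a distance of 0.2 kcal/mol, inside the margin.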